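`[CH:2]#[N+:1][CH2-:6].COC[N:8]=[C:3](C)C`

What happens to this ring-forming step when the ethyl group on N8 is swapped for a methoxymethyl group?

One group on one atom is the whole change, and nothing else differs between the two reactions. The methoxymethyl member is drawn as `[CH:2]#[N+:1][CH2-:6].COC[N:8]=[C:3](C)C>>COC[N:8]1[CH2:6][N:1]=[CH:2][C:3]1(C)C`, and the ethyl member as `[CH:2]#[N+:1][CH2-:6].CC[N:8]=[C:3](C)C>>CC[N:8]1[CH2:6][N:1]=[CH:2][C:3]1(C)C`. Both use the same partner, `C#[N+][CH2-]`, and they part ways only in the other partner: `COCN=C(C)C` in one reaction, `CCN=C(C)C` in the other.

Let us read the drawing atom by atom. C2 is triply bonded to N1, and N1 carries C6, a methylene end with a formal negative charge. In the other partner, N8 is doubly bonded to C3, which bears two methyl groups. C2-C3 forms, C6-N8 forms, N1-C2 drops to a double bond, and C3-N8 drops to a single bond. The drawn product holds a five-membered ring.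

Now, where does the varied group sit? It stands directly on N8, an atom that takes on a new bond in this step. That leaves us with some open questions. How high is the barrier in each member? How far has each new bond come at the transition state? Do the charges on the reacting atoms differ between the members?

Take the barrier to begin with. For the energies, energies are given in electronic energy at ωB97M-V/def2-TZVP//B3LYP-D3(BJ)/def2-SVP in the gas phase, unless something else is named, and a barrier is counted from the separated molecules. In the calculation, going from the ethyl member to the methoxymethyl member lowers the barrier in electronic energy above the separated molecules at ωB97M-V/def2-TZVP//B3LYP-D3(BJ)/def2-SVP in the gas phase by 2.8 kcal/mol, from 9.3 kcal/mol to 6.5 kcal/mol.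

Next, look at the two transition states. Here by bond order is meant the Wiberg bond order in the IAO basis, by charge the IAO charge, at B3LYP-D3(BJ)/def2-SVP. The bond to ask about at the outset is C6-N8, at the atom bearing the group, and then C2-C3, at the other end of the new ring. How do these two compare in the methoxymethyl member? At the transition state of the methoxymethyl member, C2-C3 and C6-N8 are about equally far along. And the ethyl member? C2-C3 and C6-N8 are about equally far along at the transition state of the ethyl member. Where do these saddle points stand on the path? The transition state is early in both members.

Now set the two transition states side by side, atom by atom: the two members are about the same in the share of its change in bond order that C2-C3 has made, the share of its change in bond order that C6-N8 has made, the charge on C2, the charge on C6, the charge on C3 and the charge on N8, all at the transition state.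

The step ends in the ring, and for the two ends the reaction energy in electronic energy between the separate, relaxed molecules of the two sides at ωB97M-V/def2-TZVP//B3LYP-D3(BJ)/def2-SVP in the gas phase for the methoxymethyl member, -66.2 kcal/mol, is lower than that for the ethyl member, -64.3 kcal/mol.

Last comes the pair of barriers from the geometry's own level: the barrier in electronic energy above the separated molecules at B3LYP-D3(BJ)/def2-SVP in the gas phase for the ethyl member, 6.7 kcal/mol, is higher than that for the methoxymethyl member, 3.4 kcal/mol.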